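`[H]/[N:3]=[C:1](/[C:6](N)=[CH:4]\C)[N:7](C)C`

C1 of the starting material carries three things: a dimethylamino group through N7, an imine nitrogen N3 with its one hydrogen, and C6. C6 in turn carries a free amino group and is double-bonded to C4, and C4 carries one hydrogen and a methyl group: `[H]/[N:3]=[C:1](/[C:6](N)=[CH:4]\C)[N:7](C)C>>C[CH:4]([C:6](N)=[C:1]=[NH:3])[N:7](C)C`. By its class are meant the steps of two public data sets, computed anew, that share its pattern of bonds formed, broken and changed in order between the same elements.

Read as a bench chemist reads a scheme, the starting material `[H]/[N:3]=[C:1](/[C:6](N)=[CH:4]\C)[N:7](C)C` is an amidine with an alkene on its central carbon. Every atom on the left reappears on the right, so this is an isomerisation of a single molecule, with no partner coming in. The piece that changes place is the dimethylamino group. It leaves C1 and lands on C4, across C6, which lies between them in the chain. The N7-C1 bond breaks and the N7-C4 bond forms in the same step. The C6-C4 bond drops to a single bond, and the C1-C6 bond rises to a double bond. At the saddle point N7, C1, C6 and C4 form a ring of four atoms, and N3 stands outside it. The two methyl groups on N7, the methyl group on C4 and the amino group on C6 stay where they were drawn.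

What is new in the product `C[CH:4]([C:6](N)=[C:1]=[NH:3])[N:7](C)C` is the ketenimine unit: C1 now bears just C6 and N3, with a double bond drawn to each, and N3 keeps its hydrogen. C4 now bears four different groups: N7, its methyl group, its hydrogen and C6.

On geometries from B3LYP-D3(BJ)/def2-SVP throughout: electronic energies in the gas phase, with barriers from the minimum at the reactant end of the path. At B3LYP/def2-SVP this step's barrier is 65.6 kcal/mol, at B3LYP-D3(BJ)/def2-SVP 65.1 kcal/mol: a move by -0.5 kcal/mol. The class's own record, 181 steps computed alike: a median move of -0.4 kcal/mol, eight of ten from -1.1 kcal/mol to +0.1 kcal/mol: this step lies inside that span. The class's median move, -0.4 kcal/mol, is small: what counts on a next step of this class computed alike is the allowance: the barrier at B3LYP/def2-SVP with the median added came within 0.7 kcal/mol of the barrier at B3LYP-D3(BJ)/def2-SVP in eight of ten or more of these steps. For this step the sum is 65.2 kcal/mol and the barrier at B3LYP-D3(BJ)/def2-SVP 65.1 kcal/mol: 0.1 kcal/mol apart, within the allowance; with nothing added the two barriers lie 0.5 kcal/mol apart; this step is one of the 181 steps counted.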